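`C[O:4][C:3](=O)[N:7]=[C:1](N)N`

Notes on this one: the bonds change in a ring of four reacting atoms at the saddle point, C1, N7, C3 and O4, and the step as drawn is `C[O:4][C:3](=O)[N:7]=[C:1](N)N>>C[O:4][C:1](N)(N)[N:7]=[C:3]=O`. A carbon-oxygen bond forms, a carbon-oxygen bond breaks, a carbon-nitrogen single bond becomes a double bond and a carbon-nitrogen double bond becomes a single bond: this step and the other members of its class, steps that start from one molecule, taken from a public data set and computed anew, share this pattern of bonds. In the steps of one class the same bonds change and the same ones share an atom; the members have at most 9 non-hydrogen atoms.

The reactant is an open chain with two carbon centres joined through N7. C1 is the guanidine carbon: it carries two amino groups and a double bond to N7. N7 bears no hydrogen, and its single bond goes to C3. C3 is the carbonyl carbon of a methyl carbamate, with a doubly bonded oxygen on one side and the methoxy oxygen O4 on the other; the methyl group is on O4. O4 and C1 are not bonded in the reactant: C3 and N7 stand between them. The molecule is neutral, with no formal charges anywhere.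

Now the changes, read off the labels. C1-O4 forms as a new bond. C3-O4 breaks. C1-N7 drops to a single bond. C3-N7 rises to a double bond.

What is new in the product: C1 now bears four single bonds, to two amino nitrogens, to N7 and to the methoxy oxygen O4. C3 now bears two double bonds, to N7 and to oxygen, an isocyanate group on N7.

Both barriers count from the minimum at the reactant end of the path, at B3LYP-D3(BJ)/def2-SVP, with geometries and harmonic frequencies of that level, as an ideal gas at 298.15 K and 1 atm; in this class one molecule passes through the saddle point. A free energy of activation holds more than the electronic barrier: the changes in zero-point energy and thermal enthalpy, and the entropy change times minus the temperature. This step has an electronic barrier of 42.0 kcal/mol; in free energy it stands at 40.6 kcal/mol: a correction of -1.4 kcal/mol. Counted over 66 of the class's steps, the correction has a median of -1.5 kcal/mol; the middle four fifths reach from -2.9 kcal/mol to -0.5 kcal/mol; the step told here lies inside that range. On a further step of the class take 1.5 kcal/mol off the electronic barrier and keep a margin of 1.4 kcal/mol: that held in at least four of five counted steps. Here: 40.5 kcal/mol with the median correction, 40.6 kcal/mol by the calculation: 0.1 kcal/mol apart, inside the margin.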